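The fluoro member: `CC(C)[C:5]#[N+:1][O-:2].C[C:4](F)=[CH2:7]>>CC(C)[C:5]1=[N:1][O:2][CH2:7][C@:4]1(C)F`. The formyl member: `CC(C)[C:5]#[N+:1][O-:2].C[C:4](C=O)=[CH2:7]>>CC(C)[C:5]1=[N:1][O:2][CH2:7][C@@:4]1(C)C=O`. Taken from left to right as drawn, the one reaction is a 1,3-dipolar cycloaddition of a nitrile oxide to an alkene and so is the other.

Same in both: the left-hand side holds the nitrile oxide `CC(C)[C:5]#[N+:1][O-:2]`, with an isopropyl group on C5, C5 triple-bonded to N1, a positive formal charge on N1 and a negative one on O2. Its partner is an alkene with a methylene end, C7, double-bonded to C4, and C4 carries a methyl group. The right-hand side is one molecule with a five-membered ring of C5, N1, O2, C7 and C4. Two bonds form, C5-C4 and O2-C7. C4-C7 drops to a single bond. C5-N1 is drawn double on the right-hand side, and the formal charges on N1 and O2 are gone. The changed group is the one on C4. The fluoro member has `[CH2:7]=[C:4](C)F` on the left, with fluorine bonded directly to C4. The formyl member has `[CH2:7]=[C:4](C)C=O`, with a formyl group in that place: its carbon is bonded to C4 and its oxygen stands two bonds from C4. On the right-hand side, in `CC(C)[C:5]1=[N:1][O:2][CH2:7][C@:4]1(C)F` and `CC(C)[C:5]1=[N:1][O:2][CH2:7][C@@:4]1(C)C=O`, the group is still on C4, now a ring atom bonded to C5 and C7.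

Lower means more negative or less positive, and a lower member is named only where the two differ by more than 1.0 kcal/mol; one definition serves both members: right-hand side less left-hand side, taken between the separate, relaxed molecules of the two sides; gas phase and electronic energy are common to the four reaction energies; structures are not part of the comparison: reactants and products are those optimised at B3LYP-D3(BJ)/def2-SVP for both levels. At B3LYP/def2-SVP the reaction energy of the fluoro member is -32.4 kcal/mol and that of the formyl member -27.4 kcal/mol; the fluoro member's reaction energy is the lower of the two, by 5.0 kcal/mol. For the reaction energy at B3LYP-D3(BJ)/def2-SVP the calculation returns -39.3 kcal/mol for the fluoro member and -35.9 kcal/mol for the formyl member: a difference of 3.4 kcal/mol, and the fluoro member lies lower. On paper, the formyl member's reaction forwards and the fluoro member's backwards add up to an exchange, whose energy is the formyl member's reaction energy less the fluoro member's. From B3LYP/def2-SVP to B3LYP-D3(BJ)/def2-SVP, -6.9 kcal/mol is the shift of the fluoro member's reaction energy and -8.5 kcal/mol that of the formyl member's; with its sign, the difference is +5.0 kcal/mol before and +3.4 kcal/mol after the change, 1.6 kcal/mol apart. Within the class (865 counted pairs from 961 reactions), a reaction energy shifts by 7.4 kcal/mol in the median, a difference by 0.6 kcal/mol (sizes only); eight in ten differences change by 1.3 kcal/mol at most; ranking is possible at B3LYP/def2-SVP for 597 pairs: at B3LYP-D3(BJ)/def2-SVP the ranking comes out the same in 528, opposite in 8, too close to call in 61; this pair was itself counted. Looking ahead to the next pair of this class, take the difference as it stands at B3LYP/def2-SVP and use that value at B3LYP-D3(BJ)/def2-SVP: eight pairs out of ten stay within 1.3 kcal/mol; in 528 of the 597 ranked pairs the lower member stays the same; for a single reaction energy the median shift is 7.4 kcal/mol, two times the difference's 0.6 kcal/mol or more; agreement between the two settings is counted; the accuracy of either level is a separate matter. This pair: a change of 1.6 kcal/mol in the difference, outside the 1.3 kcal/mol that covers eight pairs in ten; and the fluoro member keeps the lower reaction energy from B3LYP/def2-SVP to B3LYP-D3(BJ)/def2-SVP.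

How often such an estimate holds was counted on some computed cases of the class; for further cases it may hold less often.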